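In the reaction `C[C@@:3](N)(C[N:6]=[C:2](N)N)[OH:9]>>C[C@@:3]1(N)C[N:6]1[C:2](N)(N)[OH:9]`, the carbon C3 bears a methyl group, an amino group and the hydroxyl oxygen O9, and the carbon C2 bears two amino groups. A carbon-nitrogen bond forms, a carbon-oxygen bond forms, a carbon-oxygen bond breaks and a carbon-nitrogen double bond becomes a single bond: this pattern the step shares with the other members of its class, steps that start from one molecule, all from a public data set, all recomputed alike. In the steps of one class the same bonds change and the same ones share an atom; the members have at most 9 non-hydrogen atoms. The reactant is a neutral open-chain molecule with a guanidine unit at one end, in which C2 is double-bonded to N6. N6 has two neighbours, C2 and a methylene carbon, and that methylene carbon joins it to the stereocentre C3. The hydroxyl and amino groups share C3. Along the chain, O9 is linked to C2 through C3, the methylene carbon and N6. C3-O9 breaks and C2-O9 forms, and the hydroxyl oxygen thereby changes carbon. C3-N6 forms in the same step, and C2-N6 drops to a single bond. At the saddle point, C3, N6, C2 and O9 form a ring of four atoms. The product has a new three-membered ring made of C3, the methylene carbon and N6. C3 now bears the methyl and amino groups beside its two ring bonds, N6 bears C2 outside the ring, and C2 is a saturated carbon bearing the hydroxyl group and two amino groups. Barriers from the minimum at the reactant end of the path, in electronic energy, in the gas phase, on geometries optimised at B3LYP-D3(BJ)/def2-SVP. This step's barrier is 64.0 kcal/mol at B3LYP/def2-SVP and 63.4 kcal/mol at B3LYP-D3(BJ)/def2-SVP: it moves by -0.6 kcal/mol. That move has a median of -0.4 kcal/mol in its class (74 steps computed alike) and runs from -1.6 kcal/mol to +0.2 kcal/mol in eight of ten: this step lies inside that span. -0.4 kcal/mol: so small is the class's median move between B3LYP/def2-SVP and B3LYP-D3(BJ)/def2-SVP; for a next step of this class computed alike the allowance is what matters, 1.2 kcal/mol around the barrier at B3LYP/def2-SVP with the median added; eight of ten or more of the counted steps lay inside. Taken as it is, this step's barrier at B3LYP/def2-SVP misses the one at B3LYP-D3(BJ)/def2-SVP by 0.6 kcal/mol; adding the median gives 63.6 kcal/mol and leaves 0.2 kcal/mol: within the allowance. This step belongs to the 74 steps counted.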